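`[CH:8]#[N+:3][NH-:6].COC(=O)c1ccc([C:2]#[CH:9])cc1>>COC(=O)c1ccc(-[c:2]2[cH:8][n:3][nH:6][cH:9]2)cc1`

`[CH:8]#[N+:3][NH-:6].c1coc([C:2]#[CH:9])n1>>c1coc(-[c:2]2[cH:8][n:3][nH:6][cH:9]2)n1`

The two reactions shown share their class: either one, taken from left to right as drawn, is a 1,3-dipolar cycloaddition of a nitrile imine to an alkyne.

One group separates the two structures: the substituent on C2, a 4-(methoxycarbonyl)phenyl ring in the 4-(methoxycarbonyl)phenyl member and an oxazol-2-yl ring in the oxazol-2-yl member. On the left of each reaction stand two separate molecules. One is the same in both members, a three-atom chain in which C8, carrying one hydrogen, is triple-bonded to N3, and N3 is bonded to N6, which also carries one hydrogen; N3 is drawn with a positive charge and N6 with a negative one. The other is an alkyne, with C2 and C9 joined by a triple bond and one hydrogen on C9. On the right of each reaction stands one molecule, a five-membered ring of three carbons and two nitrogens, with the formal charges gone. The right-hand side has two new bonds in both members: C8-C2 forms and N6-C9 forms, and these two close the ring. No bond is cut outright. C8-N3 and C2-C9 are triple on the left and ring bonds on the right. The changed group is attached directly to C2 on both sides, on an atom whose bonds change. It is bonded through a ring carbon: in the 4-(methoxycarbonyl)phenyl member that carbon lies across the benzene ring from the ester group, which sits further off from C2; in the oxazol-2-yl member it is the carbon between the ring oxygen and the ring nitrogen.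

Which member has the lower, that is the more negative, reaction energy is said only for differences above 1.0 kcal/mol; structures are not part of the comparison: reactants and products are those optimised at B3LYP-D3(BJ)/def2-SVP for both levels; for both members the reaction energy is taken between the separate, relaxed molecules of the two sides, right-hand side less left-hand side; neither the kind of energy nor the medium changes: each number is an electronic reaction energy in the gas phase.

Taken at B3LYP-D3(BJ)/def2-SVP, the reaction energy is -109.8 kcal/mol in the 4-(methoxycarbonyl)phenyl member's case and -115.3 kcal/mol in the oxazol-2-yl member's; the oxazol-2-yl member's reaction energy is the lower of the two, by 5.5 kcal/mol.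

The 4-(methoxycarbonyl)phenyl member's reaction energy at ωB97M-V/def2-TZVP amounts to -111.0 kcal/mol, the oxazol-2-yl member's to -117.0 kcal/mol; the two differ by 6.0 kcal/mol, with the oxazol-2-yl member the lower.

The difference, the oxazol-2-yl member's reaction energy less the 4-(methoxycarbonyl)phenyl member's, is what a formal exchange would cost or give: the oxazol-2-yl member's reaction forwards together with the 4-(methoxycarbonyl)phenyl member's backwards.

The 4-(methoxycarbonyl)phenyl member's reaction energy shifts by -1.2 kcal/mol between B3LYP-D3(BJ)/def2-SVP and ωB97M-V/def2-TZVP; the oxazol-2-yl member's shifts by -1.7 kcal/mol; that takes the difference from -5.5 kcal/mol to -6.0 kcal/mol: a change of 0.5 kcal/mol.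

For 190 counted pairs from 199 reactions of the class, the median sizes are 2.0 kcal/mol for the shift of a reaction energy and 0.4 kcal/mol for the change of a difference; in eight pairs out of ten the change stays at 1.1 kcal/mol or less; for the 136 pairs that can be ranked at B3LYP-D3(BJ)/def2-SVP, the ranking at ωB97M-V/def2-TZVP is the same in 126, reversed in none and too close to call in 10; this pair was itself counted for the class.

In the case of one more pair from this class, estimate the difference at ωB97M-V/def2-TZVP by the one at B3LYP-D3(BJ)/def2-SVP; eight times out of ten the two lie within 1.1 kcal/mol; of the 136 ranked pairs the ranking survives in 126; single reaction energies are shifted at least twice as much, 2.0 kcal/mol against 0.4 kcal/mol in the median; what is measured is the change of level, not the error of either level.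

Carried over unchanged, this pair's difference would be off by 0.5 kcal/mol, within the 1.1 kcal/mol allowed; at B3LYP-D3(BJ)/def2-SVP as at ωB97M-V/def2-TZVP, the lower reaction energy belongs to the oxazol-2-yl member.

How often such an estimate holds was counted on some computed cases of the class; for further cases it may hold less often.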